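`Fc1ccccc1[C:4]#[N+:9][S-:3].C[Se][CH:2]=[CH2:6]>>C[Se][C@H:2]1[C:4](c2ccccc2F)=[N:9][S:3][CH2:6]1`

`CCC[C:4]#[N+:9][S-:3].C[Se][CH:2]=[CH2:6]>>CCC[C:4]1=[N:9][S:3][CH2:6][C@@H:2]1[Se]C`

Each of the two reactions drawn here, read from left to right, is a 1,3-dipolar cycloaddition of a nitrile sulfide to an alkene.

Constant across the pair: the alkene, and the chain of the nitrile sulfide. The alkene is the identical molecule in both reactions: C2 carries a selenium atom with a methyl group on it, and C6 is the bare methylene end. The nitrile sulfide has the chain C4-N9-S3, with C4 triple-bonded to N9, a formal plus on N9 and a formal minus on S3. Two bonds form, C4-C2 and S3-C6. Nothing breaks outright. C2-C6 drops to a single bond, and C4-N9 is drawn triple on the left and double on the right. The formal charges are gone on the product side.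

What differs is the group on C4. In the 2-fluorophenyl member it is a benzene ring bound through one carbon, with fluorine on the ring carbon next door. In the propyl member it is an unbranched three-carbon chain. Either way the group sits directly on a reacting atom: C4 is one end of the new bond C4-C2.

Each product is a five-membered ring of C2, C4, N9, S3 and C6. The methylselanyl group stays on C2, and the varied group stays on C4, now the carbon of the ring's carbon-nitrogen double bond.

The barriers are told in electronic energy, all of them at B3LYP-D3(BJ)/def2-SVP; the zero of both barriers is the separated molecules; which barrier is the lower is said only for gaps over 1.0 kcal/mol; the energies in both media rest on the geometries optimised in the gas phase.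

In the gas phase, the 2-fluorophenyl member has a barrier of 4.8 kcal/mol and the propyl member one of 4.5 kcal/mol, a gap of 0.3 kcal/mol: too close to call.

In a conductor-like polarizable continuum model of acetonitrile one finds a barrier of 7.9 kcal/mol for the 2-fluorophenyl member and of 9.0 kcal/mol for the propyl member: the two lie 1.1 kcal/mol apart, and the 2-fluorophenyl member has the lower barrier.

Set against the gas phase, the conductor-like model of acetonitrile moves the 2-fluorophenyl member's barrier by +3.1 kcal/mol and the propyl member's by +4.5 kcal/mol; taken as the propyl member's barrier less the 2-fluorophenyl member's, the gap is -0.3 kcal/mol in the gas phase and +1.1 kcal/mol in the conductor-like model of acetonitrile, a move of 1.4 kcal/mol.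

Taking the counted pairs of the class together, 522 pairs of 364 reactions, the same change of medium moves a barrier by 2.9 kcal/mol in the median and a pair's gap by 0.6 kcal/mol, sizes without sign; eight of ten gaps move by 1.2 kcal/mol or less; where the gap is called in the gas phase, in 284 pairs, the order holds in the conductor-like model of acetonitrile in 235, turns in 1 and is too close to call in 48; this pair is among those counted.

Should a further pair of this class come up, the gap in the gas phase stands for the gap in the conductor-like model of acetonitrile, give or take 1.2 kcal/mol in eight cases of ten; a barrier by itself moves by 2.9 kcal/mol in the median, at least twice as far as a gap (0.6 kcal/mol); none of these numbers says how accurate the continuum model is.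

Here the gap moves by 1.4 kcal/mol and so lies beyond the 1.2 kcal/mol that eight of ten keep; and an order that cannot be called in the gas phase is called in the conductor-like model of acetonitrile: the lower barrier is the 2-fluorophenyl member's.

How often such an estimate holds was counted on some computed cases of the class; for further cases it may hold less often.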